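`CCC[C@@H:6]([F:3])[CH2:8][SiH2:5]C`

Notes to self on this step. Start with what is attached where. C6 carries the fluorine F3, a propyl chain and one hydrogen. Its neighbour C8 is a methylene that links C6 to silicon. Si5 carries a methyl group and two hydrogens besides C8. So fluorine and silicon stand on adjacent carbons, with C6 and C8 between them along the chain.

The step as drawn: `CCC[C@@H:6]([F:3])[CH2:8][SiH2:5]C>>CCC[CH:6]=[CH2:8].C[SiH2:5][F:3]`. The step drawn here, read from left to right, is a four-centre beta-elimination of a 2-substituted ethylsilane.

Reading the two sides against each other: Si5-F3 forms, Si5-C8 breaks, C6-F3 breaks, and C8-C6 rises to a double bond. Fluorine ends up on silicon, and the carbon chain leaves as `C=CCCC` beside `C[SiH2]F`.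

The saddle point and the minima on both sides were optimised at B3LYP-D3(BJ)/def2-SVP. Every other level here is a single point on those geometries. Two things are open. How high is the barrier at each level? And what reaction energy does each level give for the same structures?

Unless the sentence names something else, read every energy as electronic energy at B3LYP-D3(BJ)/def2-SVP in the gas phase and every barrier as measured from the reactant at its lowest located minimum.

Start with the level that the geometries came from. For this saddle point the calculation finds a barrier that comes to 34.3 kcal/mol above the reactant at its lowest located minimum, in electronic energy at B3LYP-D3(BJ)/def2-SVP in the gas phase. The step as a whole comes with a -7.3 kcal/mol reaction energy between the separate, relaxed molecules of the two sides, in electronic energy at B3LYP-D3(BJ)/def2-SVP in the gas phase.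

Now the single points, with the structures left untouched. Take M06-2X/6-31G(d) next. On these structures the saddle point sits at a barrier that comes to 37.7 kcal/mol above the reactant at its lowest located minimum, in electronic energy at M06-2X/6-31G(d)//B3LYP-D3(BJ)/def2-SVP in the gas phase. From B3LYP-D3(BJ)/def2-SVP to M06-2X/6-31G(d)//B3LYP-D3(BJ)/def2-SVP the barrier, counted from the reactant at its lowest located minimum, rises by 3.4 kcal/mol; both barriers are in electronic energy in the gas phase. For the two sides of the step, this single point has a -7.8 kcal/mol reaction energy between the separate, relaxed molecules of the two sides, in electronic energy at M06-2X/6-31G(d)//B3LYP-D3(BJ)/def2-SVP in the gas phase.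

One more single point remains. The same saddle point now comes out with a barrier that comes to 31.6 kcal/mol above the reactant at its lowest located minimum, in electronic energy at ωB97M-V/def2-TZVP//B3LYP-D3(BJ)/def2-SVP in the gas phase. Between the two sides of the step the calculation has a -13.2 kcal/mol reaction energy between the separate, relaxed molecules of the two sides, in electronic energy at ωB97M-V/def2-TZVP//B3LYP-D3(BJ)/def2-SVP in the gas phase. From B3LYP-D3(BJ)/def2-SVP to ωB97M-V/def2-TZVP//B3LYP-D3(BJ)/def2-SVP the barrier, counted from the reactant at its lowest located minimum, falls by 2.7 kcal/mol; both barriers are in electronic energy in the gas phase.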